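`COC(=O)[N-:3]/[N+:7](C)=[N:6]/C.C[CH:5]=[CH2:2]>>COC(=O)[N:3]1[N:7](C)[N:6](C)[C@@H:5](C)[CH2:2]1`

`COC(=O)[N-:3]/[N+:7](C)=[N:6]/C.COC(=O)[CH:5]=[CH2:2]>>COC(=O)[N:3]1[N:7](C)[N:6](C)[C@H:5](C(=O)OC)[CH2:2]1`

The pair shown is made of two reactions of a single class: from left to right as drawn, a 1,3-dipolar cycloaddition of an azimine to an alkene each time.

The two reactions differ in a single group, the one on C5: a methyl group in the methyl member, a methoxycarbonyl group in the methoxycarbonyl member. On the left-hand side of each reaction stand two molecules. One is the azimine, the open chain N3-N7-N6, identical in both members: N3 carries a methoxycarbonyl group and a formal negative charge, N7 a methyl group and a formal positive charge, N6 a methyl group, and N7 and N6 are joined by a double bond. The other is the alkene, with C5 and C2 joined by a double bond; C2 is a methylene end, and C5 bears one hydrogen and the varied group. On the right-hand side of each reaction stands one molecule, a saturated five-membered ring of the atoms N3, N7, N6, C5 and C2. Two bonds are new there: N6-C5 forms and N3-C2 forms, and through them the ring closes. N6-N7 drops to a single bond, C5-C2 drops to a single bond, and the two formal charges are gone. The varied group stands directly on C5, one of the atoms whose bonds change: on the left-hand side C5 is an alkene carbon, on the right-hand side a ring carbon bonded to N6 and C2. In the methoxycarbonyl member the group is attached through its carbonyl carbon.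

The reaction energies compared are electronic ones, for the gas phase; the structures of reactants and products were optimised once, at B3LYP-D3(BJ)/def2-SVP, and both levels use them; both reaction energies are defined alike: the difference between the separate, relaxed molecules of the two sides, with the left-hand side subtracted; reaction energies are ranked with their signs, the more negative being the lower, and not ranked at 1.0 kcal/mol or less apart. At B3LYP-D3(BJ)/def2-SVP the methyl member shows a reaction energy of -47.3 kcal/mol, the methoxycarbonyl member one of -40.7 kcal/mol; the two differ by 6.6 kcal/mol, with the methyl member the lower. At B3LYP-D3(BJ)/def2-TZVP the reaction energy of the methyl member is -37.9 kcal/mol and that of the methoxycarbonyl member -31.0 kcal/mol, so that the methyl member lies 6.9 kcal/mol lower. The methoxycarbonyl member's reaction energy less the methyl member's equals the energy of an exchange on paper, in which the methoxycarbonyl member's reaction runs forwards and the methyl member's backwards. The shifts from B3LYP-D3(BJ)/def2-SVP to B3LYP-D3(BJ)/def2-TZVP are +9.4 kcal/mol (the methyl member) and +9.7 kcal/mol (the methoxycarbonyl member); the difference was +6.6 kcal/mol and becomes +6.9 kcal/mol: a change of 0.3 kcal/mol. Within the class (289 counted pairs from 214 reactions), a pair's difference changes by a median of 0.6 kcal/mol, against 10.1 kcal/mol for a reaction energy alone, both as sizes; in eight pairs out of ten the change is 1.4 kcal/mol or less; ranking is possible at B3LYP-D3(BJ)/def2-SVP for 224 pairs: at B3LYP-D3(BJ)/def2-TZVP the ranking comes out the same in 201, opposite in 1, too close to call in 22; this pair was itself counted. Looking ahead to the next pair of this class, take the difference as it stands at B3LYP-D3(BJ)/def2-SVP and use that value at B3LYP-D3(BJ)/def2-TZVP: eight pairs out of ten stay within 1.4 kcal/mol; of the 224 ranked pairs the ranking survives in 201; one reaction energy alone shifts by 10.1 kcal/mol in the median, at least double the 0.6 kcal/mol of a difference; the counts compare one setting with the other and give no verdict on either level. For this pair the rule is off by 0.3 kcal/mol, a miss within the 1.4 kcal/mol that covers eight pairs in ten; at B3LYP-D3(BJ)/def2-SVP as at B3LYP-D3(BJ)/def2-TZVP, the lower reaction energy belongs to the methyl member.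

How often such an estimate holds was counted on some computed cases of the class; for further cases it may hold less often.

B3LYP-D3(BJ)/def2-TZVP puts the reaction energies too high: on the same geometries ωB97M-V/def2-TZVP gives -49.1 kcal/mol for the methyl member and -42.6 kcal/mol for the methoxycarbonyl member.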